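`[H]/[N:8]=[C:3]([O-:6])\[CH:7]=[NH+:9]/[CH2:4]C`

Five atoms make up the ring in which the bonds change: C4, N9, C7, C3 and O6. In the reactant `[H]/[N:8]=[C:3]([O-:6])\[CH:7]=[NH+:9]/[CH2:4]C` all of them form an open chain. O6, which carries the formal negative charge, is bonded to C3; C3 is bonded to C7; C7 is doubly bonded to N9, which carries the formal positive charge, one hydrogen and the ethyl group through its methylene carbon C4. The atom N8, doubly bonded to C3 and bearing a hydrogen, stands outside the ring. In the product `[H]/[N:8]=[C:3]([O:6][CH2:4]C)\[CH:7]=[N:9]\[H]` the ethyl group is found on O6, N9 keeps its hydrogen, and both formal charges are gone. The whole change is written `[H]/[N:8]=[C:3]([O-:6])\[CH:7]=[NH+:9]/[CH2:4]C>>[H]/[N:8]=[C:3]([O:6][CH2:4]C)\[CH:7]=[N:9]\[H]`.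

Read off the drawings, one bond forms and one bond breaks. C4-O6 forms, and with it the ring of five reacting atoms is closed at the transition state. C4-N9 breaks, which opens the same ring at its other side, so the product is again an open chain. The methylene carbon C4 is thus handed from nitrogen to oxygen within one molecule, with the atoms C7 and C3 spanning the distance between the leaving and the receiving atom.

Three questions are open. How high does the energy go while C4 is passed across? Where on the path does the transition state lie? Do the two bonds at C4 change in step, or does one of them run in front of the other?

Two conventions are needed for what comes next. For the energies, barriers are counted from the minimum at the reactant end of the path; unless something else is named they are given in electronic energy, in the gas phase, at B3LYP-D3(BJ)/def2-SVP. For the bonds, by bond order is meant the Wiberg bond order in the IAO basis.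

The path is followed from the reactant end, and the thing to look at is C4 with its two partners, N9 on one side and O6 on the other. In the calculation, at 26% of the stretch of the path in which the bonds change the electronic energy at B3LYP-D3(BJ)/def2-SVP in the gas phase is 36.2 kcal/mol above the minimum at the reactant end of the path, with C4-O6 at 2.30 Å (bond order 0.15), C4-N9 at 1.96 Å (0.63).

Next comes the top of the profile. On its position, the transition state lies at 47% of the stretch of the path in which the bonds change. The climb to it comes out as a barrier of 45.0 kcal/mol in electronic energy above the minimum at the reactant end of the path at B3LYP-D3(BJ)/def2-SVP in the gas phase. A single-point energy on the same geometries yields a barrier of 44.9 kcal/mol in electronic energy above the minimum at the reactant end of the path at ωB97M-V/def2-TZVP//B3LYP-D3(BJ)/def2-SVP in the gas phase.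

With the height and the place of the top settled, the question of sequence remains, and it concerns only the two bonds at C4. As for the sequence, along the path C4-O6 lags behind C4-N9.

What is left is the product end of the stretch. The points of interest there are the distance that still separates C4 from the nitrogen it has left, the length of its contact with the oxygen that receives it, and the energy that remains above the starting minimum. Close to the end of the stretch, at 97% of the stretch of the path in which the bonds change the electronic energy at B3LYP-D3(BJ)/def2-SVP in the gas phase is 5.9 kcal/mol above the minimum at the reactant end of the path, with C4-O6 at 1.64 Å (bond order 0.83), C4-N9 at 2.57 Å (0.03).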